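`C[C:5](=O)[O:4]/[CH:1]=[N:3]/c1ccc(C(F)(F)F)cc1`

An acetyl group sits on O4 and a benzene ring bearing a trifluoromethyl group sits on N3, with C1 between these two atoms: `C[C:5](=O)[O:4]/[CH:1]=[N:3]/c1ccc(C(F)(F)F)cc1>>C[C:5](=O)[N:3](c1ccc(C(F)(F)F)cc1)[CH:1]=[O:4]`. The step drawn here, read from left to right, is a Mumm rearrangement.

The reactant is an open chain with one ring, the six-membered benzene ring, which stands at the nitrogen end of the chain. At the centre of the chain is C1, a carbon that carries one hydrogen: a single bond joins it to O4, and a double bond joins it to N3. N3 has two neighbours, C1 and a ring carbon, and the trifluoromethyl group stands para to that ring carbon. O4 also has two neighbours, C1 and C5. C5 is the carbonyl carbon of the acetyl group; it bears a methyl group and a carbonyl oxygen with no label, and both stay on C5 through the step. No atom carries a formal charge on either side of the arrow, and the product is an isomer of the reactant.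

Four bonds change. N3-C5 forms and O4-C5 breaks, which passes the acetyl group from O4 to N3. C1-O4 rises to a double bond, and C1-N3 drops to a single bond. The bonds of the benzene ring and of the trifluoromethyl group stand outside these changes. In the product, C1 keeps its hydrogen and is a formyl carbon with O4 as its carbonyl oxygen. N3 now has three neighbours, C1, C5 and the ring carbon, and so bears two acyl groups, formyl and acetyl, as an imide nitrogen.

Electronic energies in the gas phase, barriers from the reactant at its lowest located minimum; both levels on geometries from B3LYP-D3(BJ)/def2-SVP. Between M06-2X/def2-TZVP and ωB97M-V/def2-TZVP this step's barrier moves by -2.7 kcal/mol: from 27.9 kcal/mol to 25.2 kcal/mol. For that change the class's median is -2.5 kcal/mol over 39 steps computed alike; eight of ten lie between -2.9 kcal/mol and -2.1 kcal/mol; this step lies inside that span. What to allow for on a next step of this class computed alike: 0.4 kcal/mol around the barrier at M06-2X/def2-TZVP with the class's median added, as in eight of ten or more of these steps. Tried on this step: 25.4 kcal/mol expected, 25.2 kcal/mol found at ωB97M-V/def2-TZVP: off by 0.2 kcal/mol, inside the allowance.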